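`N[C:7](O)=[O:6].O[C:4]1([OH:2])C[CH2:5]1`

I start with the ring. Six atoms take part: H2, O2, C4, C5, C7 and O6. I trace it once round. H2 sits on O2. O2 sits on C4. C4 is joined to C5. C5 has to reach C7. C7 carries O6. O6 has to reach H2. That closes the loop.

Now the molecules. One partner is `O[C:4]1([OH:2])C[CH2:5]1`, a three-membered carbon ring whose carbon C4 bears two hydroxyl groups. C5 is a methylene carbon of that ring. The other partner is `N[C:7](O)=[O:6]`, with a carbonyl group made of C7 and O6. The product is `N[C:7](O)([OH:6])[CH2:5]C[C:4](O)=[O:2]`.

I list the changes. C7-C5 forms. O6-H2 forms. C5-C4 breaks, and with it the small ring opens. O2-H2 breaks. C4-O2 rises to a double bond. C7-O6 drops to a single bond. So a carbon is handed from C4 to C7, and a hydrogen is handed from O2 to O6.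

My questions. Which change comes first, the carbon transfer or the hydrogen transfer? Within the carbon transfer, does the old bond go before the new one comes? Where on the path is the top? How high is it?

Two conventions, then I walk. For the bonds, by bond order is meant the Wiberg bond order in the IAO basis. For the energies, the level is B3LYP-D3(BJ)/def2-SVP in the gas phase and the energies are given in electronic energy, unless something else is named; a barrier is counted from the complex of the two partners.

I pick a point on the way up and look at the small ring and at the distance from C5 to C7. There, 25% into the stretch of the path in which the bonds change, the electronic energy at B3LYP-D3(BJ)/def2-SVP in the gas phase stands at 42.0 kcal/mol above the complex of the two partners; C7-C5 is 2.85 Å long (bond order 0.02), O6-H2 is 1.57 Å long (0.16), C5-C4 is 2.11 Å long (0.55), O2-H2 is 1.00 Å long (0.70).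

Next I want the place of the top. In the calculation, the transition state lies at 50% of the stretch of the path in which the bonds change.

Now I cross to the other side. I look at H2 and ask which oxygen holds it. I look at C5 and ask which carbon holds it. On that side, 75% into the stretch of the path in which the bonds change, the electronic energy at B3LYP-D3(BJ)/def2-SVP in the gas phase stands at 26.2 kcal/mol above the complex of the two partners; C7-C5 is 2.16 Å long (bond order 0.65), O6-H2 is 1.00 Å long (0.69), C5-C4 is 2.36 Å long (0.03), O2-H2 is 1.51 Å long (0.18).

The sequence is still to be settled, pair by pair. For the two carbon-carbon bonds, along the path C5-C4 changes before C7-C5. For the ring bond and the hydroxyl bond, along the path O2-H2 lags behind C5-C4. For the two bonds to hydrogen, along the path O2-H2 and O6-H2 change together. As for the shape of the whole course, along the path the bonds change in one stage.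

That leaves the height. The path's own top corresponds to a barrier of 49.5 kcal/mol in electronic energy above the complex of the two partners at B3LYP-D3(BJ)/def2-SVP in the gas phase. On the same geometries, the second method yields a barrier of 54.3 kcal/mol in electronic energy above the complex of the two partners at ωB97M-V/def2-TZVP//B3LYP-D3(BJ)/def2-SVP in the gas phase.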